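Begin with the drawing and nothing else: `CC(=O)N(C)C[CH2:7][C:9](=O)[CH:5]=[N+:6]=[N-:1]>>CC(=O)N(C)C[CH2:7][CH:5]=[C:9]=O.[N:6]#[N:1]`. On the left, C9 carries the carbonyl oxygen and stands between two carbons: C7, a methylene group, and C5, which bears one hydrogen and the diazo group. In that diazo group, N6 carries the formal positive charge and N1 the formal negative one. C7 is also joined to a second methylene group, and that group is attached to the amide nitrogen, which bears a methyl group and an acetyl group.

The step drawn here, read from left to right, is a Wolff rearrangement.

Comparing the two sides, C7-C5 forms, while C7-C9 and C5-N6 break. The two nitrogens leave as `N#N`, and C9-C5 rises to a double bond in `CC(=O)N(C)CCC=C=O`. What has to be known? Do these bond changes pass through separate stages, or through a single one? The path runs in one stage.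

What does the saddle point look like? The optimised structure, with a single imaginary frequency of 312i cm-1, has C7-C5 at 2.22 Å and C7-C9 at 1.59 Å and C5-N6 at 2.10 Å at the transition state. For scale, the drawn reactant has a C5-N6 distance of 1.31 Å at the reactant end of the path and a C7-C9 distance of 1.52 Å.

Distances give no direct measure of progress, so bond orders come next. The bond orders are of Wiberg's kind, in the IAO basis and the charges are IAO charges, at B3LYP-D3(BJ)/def2-SVP. How far has each bond come? C5-N6 has made 81% of its change in bond order at the transition state. In the same structure, C7-C9 has made 19% of its change in bond order, and C7-C5 has made 18% of its change in bond order. Which change comes first along the path? Along the path C5-N6 changes before C7-C5, and along the path C7-C9 lags behind C5-N6.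

Does N6 change its charge as its bond to C5 goes? The calculation has 0.26 e on N6 at the reactant end of the path and 0.03 e on N6 at the transition state.

Where does this structure lie between reactant and product? The three forming and breaking bonds have made 39% of their change in bond order on average, and this is an early transition state.

How high is the climb, and where does the step end? For these questions, unless the sentence names something else, read every energy as electronic energy at ωB97X-D/def2-SVP on geometries from B3LYP-D3(BJ)/def2-SVP in the gas phase and every barrier as measured from the reactant at its lowest located minimum. The calculation puts the step at a barrier of 44.9 kcal/mol in electronic energy above the reactant at its lowest located minimum at ωB97X-D/def2-SVP//B3LYP-D3(BJ)/def2-SVP in the gas phase. The end of the step comes with a -22.7 kcal/mol reaction energy in electronic energy between the separate, relaxed molecules of the two sides at ωB97X-D/def2-SVP//B3LYP-D3(BJ)/def2-SVP in the gas phase. With the geometries unchanged, a better level, ωB97M-V/def2-TZVP, gives this step a barrier of 34.4 kcal/mol and a reaction energy of -31.1 kcal/mol.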